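`C/[N+:7]([O-:3])=[CH:8]/c1ccc(F)cc1.C[C:2]#[C:6]CO`

Notes for later. Two bonds to make, C8-C6 and O3-C2, and this is the drawing to read them from: `C/[N+:7]([O-:3])=[CH:8]/c1ccc(F)cc1.C[C:2]#[C:6]CO>>C[N:7]1[O:3][C:2](C)=[C:6](CO)[C@H:8]1c1ccc(F)cc1`. The step drawn here, read from left to right, is a 1,3-dipolar cycloaddition of a nitrone to an alkyne.

Left side, atom by atom. In `C/[N+:7]([O-:3])=[CH:8]/c1ccc(F)cc1`, N7 carries the formal plus charge and a methyl group, O3 carries the formal minus charge, and C8 is double-bonded to N7 and bears the fluorophenyl ring plus one hydrogen. In `C[C:2]#[C:6]CO`, C2 and C6 share the triple bond; C2 bears a methyl group and C6 bears the hydroxymethyl group.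

Which end goes where is fixed by the drawing: the hydroxymethyl end, C6, is joined to C8, and the methyl end, C2, is joined to O3. N7 and O3 are already bonded, so a ring closes. The ring in `C[C:2]1=[C:6](CO)[C@@H:8](c2ccc(F)cc2)[N:7](C)[O:3]1` has five members. Going round it: N7, O3, C2, C6, C8, and back to N7. No atom leaves. C8-N7 drops to a single bond, and C6-C2 drops from a triple to a double bond. Both formal charges are gone from the drawing on the right, and C8 is drawn there as a stereocentre. N7 keeps its methyl group.

Two conventions for everything below. Energies first: unless the sentence names something else, read every energy as electronic energy at B3LYP-D3(BJ)/def2-SVP in the gas phase and every barrier as measured from the complex of the two partners. As for bonds, the bond orders are of Wiberg's kind, in the IAO basis and the charges are IAO charges.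

Where does the transition state lie? 42% of the stretch of the path in which the bonds change lies before the transition state. Now the atoms C8, C6, O3 and C2: at 42% of the stretch of the path in which the bonds change, the electronic energy at B3LYP-D3(BJ)/def2-SVP in the gas phase is 19.0 kcal/mol above the complex of the two partners, with C8-C6 at 2.21 Å (bond order 0.33), O3-C2 at 2.07 Å (0.33).

How high is the barrier? The calculation gives a 19.0 kcal/mol barrier in electronic energy above the complex of the two partners at B3LYP-D3(BJ)/def2-SVP in the gas phase. Right beside it stands a 21.0 kcal/mol barrier in electronic energy above the complex of the two partners at ωB97M-V/def2-TZVP//B3LYP-D3(BJ)/def2-SVP in the gas phase.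

How far along is the transition state? Early or late is judged here by the bond orders: on average the two forming bonds have come 32% of their way at the transition state (early under 40%, late over 60%), which makes it early; the place on the way, in per cent of the stretch, is a second measure. The path runs in one stage.

Then C8-C6 and O3-C2 once again, past the saddle point: at 75% of the stretch of the path in which the bonds change, the electronic energy at B3LYP-D3(BJ)/def2-SVP in the gas phase is 1.0 kcal/mol below the complex of the two partners, with C8-C6 at 1.79 Å (bond order 0.79), O3-C2 at 1.69 Å (0.76). At 75% of that stretch the path is not yet at its end: the energy there lies 35.4 kcal/mol above the minimum at the product end of the path. The calculation finds a reaction energy that comes to -36.4 kcal/mol in electronic energy between the minima at the two ends of the path at B3LYP-D3(BJ)/def2-SVP in the gas phase.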